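Two new bonds have to be made in `CC(=O)[C:2]#[N+:1][N-:9]C.CO[C:3](C)=[CH2:5]>>CO[C@:3]1(C)[C:2](C(C)=O)=[N:1][N:9](C)[CH2:5]1`: C2-C3 and N9-C5. Nothing on the drawing is broken outright, but C3-C5 drops to a single bond, and C2-N1, a triple bond on the left, is a double bond in the product. As drawn, from left to right, this step is a 1,3-dipolar cycloaddition of a nitrile imine to an alkene.

Look at what each partner brings. In the first molecule, C2 carries the acetyl group and is tied to N1, which has the formal plus charge; N9, with the formal minus charge, carries a methyl group. In the second molecule, C3 holds a methoxy group and a methyl group, and C5 is the bare methylene end. Join C2 to C3 and N9 to C5 and a five-membered ring closes, with C2, N1, N9, C5 and C3 as its members, the formal charges gone and the acetyl group outside the ring on C2.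

Three practical questions come next. How high is the barrier on the way to that ring, how much energy comes out, and how far do those numbers differ from one level of theory to another? The saddle point and the minima on both sides were optimised at B3LYP-D3(BJ)/def2-SVP, and every other level here is a single point on those geometries. What follows is electronic energy at B3LYP-D3(BJ)/def2-SVP in the gas phase, with each barrier counted from the separated molecules, wherever nothing else is named. The calculation finds a barrier that comes to 9.3 kcal/mol in electronic energy above the separated molecules at B3LYP-D3(BJ)/def2-SVP in the gas phase. The whole step carries a reaction energy of -62.0 kcal/mol in electronic energy between the separate, relaxed molecules of the two sides at B3LYP-D3(BJ)/def2-SVP in the gas phase.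

Next comes a single point that keeps the functional of the starting level and takes another basis set, and it gives a barrier that comes to 13.5 kcal/mol in electronic energy above the separated molecules at B3LYP-D3(BJ)/def2-TZVP//B3LYP-D3(BJ)/def2-SVP in the gas phase. Set against B3LYP-D3(BJ)/def2-SVP, B3LYP-D3(BJ)/def2-TZVP//B3LYP-D3(BJ)/def2-SVP raises the barrier, counted from the separated molecules, by 4.2 kcal/mol; both barriers are in electronic energy in the gas phase. For the whole step there is a reaction energy of -53.5 kcal/mol in electronic energy between the separate, relaxed molecules of the two sides at B3LYP-D3(BJ)/def2-TZVP//B3LYP-D3(BJ)/def2-SVP in the gas phase.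

Then comes a single point with another functional and another basis set, and it yields a barrier that comes to 13.0 kcal/mol in electronic energy above the separated molecules at M06-2X/6-31G(d)//B3LYP-D3(BJ)/def2-SVP in the gas phase. Ring closure here carries a reaction energy of -69.6 kcal/mol in electronic energy between the separate, relaxed molecules of the two sides at M06-2X/6-31G(d)//B3LYP-D3(BJ)/def2-SVP in the gas phase. Set against B3LYP-D3(BJ)/def2-SVP, M06-2X/6-31G(d)//B3LYP-D3(BJ)/def2-SVP raises the barrier, counted from the separated molecules, by 3.7 kcal/mol; both barriers are in electronic energy in the gas phase. Outside that comparison, for steps of this kind the more reliable ωB97M-V/def2-TZVP puts the reaction energy about 12 kcal/mol lower than B3LYP-D3(BJ)/def2-TZVP does, which would make it about -66 kcal/mol for this step. ωB97M-V/def2-TZVP also gives this step a barrier of 16.0 kcal/mol.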